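`CO[c:5]1o[cH:3][cH:1][cH:9]1.C1CC1[CH:8]=[O:6]`

A methoxy group sits on C5 of the furan `CO[c:5]1[cH:9][cH:1][cH:3]o1`, and the ring oxygen stands right next to it, linking C5 to C3. C3 carries one hydrogen and no substituent. C1 and C9, the two ring carbons between C3 and C5, also carry one hydrogen each. The partner is the aldehyde `[O:6]=[CH:8]C1CC1`. Its carbonyl carbon C8 holds a hydrogen and a cyclopropyl group, and its carbonyl oxygen O6 is bonded to C8 alone. The three-membered ring hangs on C8 and none of its bonds appears among those that change.

The whole step is drawn as `CO[c:5]1o[cH:3][cH:1][cH:9]1.C1CC1[CH:8]=[O:6]>>CO[C@:5]12O[C@H:3]([CH:1]=[CH:9]1)[C@H:8](C1CC1)[O:6]2`. Two bonds form. C3-C8 joins the unsubstituted end of the furan to the aldehyde carbon, and C5-O6 joins the methoxy-bearing end to the aldehyde oxygen. In the same step, C8-O6 drops to a single bond, C3-C1 drops to a single bond, C9-C5 drops to a single bond, and C1-C9 rises to a double bond. At the transition state the reacting atoms C3, C8, O6, C5, C9 and C1 form a ring of six atoms.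

The product `CO[C@@:5]12[CH:9]=[CH:1][C@@H:3](O1)[C@H:8](C1CC1)[O:6]2` is a bridged bicycle of seven ring atoms. C3 and C5 are its bridgeheads, joined by three links: the old furan oxygen, the C1 and C9 pair, and the C8 and O6 pair. The methoxy group stays on C5, which now bears three oxygens: the methoxy oxygen, the old furan oxygen and O6. The cyclopropyl group stays on C8, which keeps its hydrogen and stands next to the bridgehead C3.

33 reactions that we have computed ourselves make up a card of this reaction's class: each, as drawn, a hetero-Diels-Alder reaction of a diene with a heterodienophile, each with a path that joins its two ends; all of them are computed here along the path that takes the endo approach, and pair a furan with an aliphatic aldehyde. At ωB97M-V/def2-TZVP//B3LYP-D3(BJ)/def2-SVP in the gas phase, all energies are electronic; a barrier counts from the separated molecules. Eight of ten barriers of the card lie between 14.3 kcal/mol and 28.6 kcal/mol; the median is 26.1 kcal/mol. With each member left out in turn, the median of the others misses its barrier by 4.6 kcal/mol on the mean and comes within two kcal/mol for 42% of them. This reaction's own estimate, made without it, is 26.3 kcal/mol. Its calculated barrier is 18.2 kcal/mol. This barrier lies inside the span in which eight of ten of the card's barriers lie. The estimate came out 8.1 kcal/mol too high, a miss larger than the card's mean error of 4.6 kcal/mol. At the saddle point, C3-C8: between 1.83 Å and 1.95 Å in eight of ten of the card's reactions, 1.88 Å by the card's estimate, 1.82 Å in the calculation; C5-O6: between 1.90 Å and 2.07 Å in eight of ten of the card's reactions, 1.97 Å by the card's estimate, 2.11 Å in the calculation. By how far its bonds have changed, this is a central transition state.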